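The bonds to make and to unmake stand in this reaction: `Br[C:3]#[N+:8][O-:6].COC(=O)[C:7](CO)=[CH2:9]>>COC(=O)[C@@:7]1(CO)[C:3](Br)=[N:8][O:6][CH2:9]1`. Two bonds have to form, C3-C7 and O6-C9. Does anything break outright? No: C3-N8 drops to a double bond, and C7-C9 drops to a single bond.

Now take the partners one at a time. On the left you have a chain of three atoms, C3, N8 and O6, with bromine on C3, a triple bond from C3 to N8, a formal plus charge on N8 and a formal minus charge on O6. On the right you have an alkene, with C7 and C9 joined by a double bond. C7 bears the methyl ester group and the hydroxymethyl group, and C9 is a methylene end.

Which end of the chain meets which end of the alkene? The product tells you: C3 is bonded to the substituted carbon C7, and O6 to the methylene carbon C9. Count round the product and you get C7, C3, N8, O6, C9, then back to C7: a ring of five atoms.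

What becomes of the substituents? Their bonds stay. Bromine remains on C3, which now has a double bond to N8, and O6-N8 is drawn as a single bond on both sides of the arrow. The ester and hydroxymethyl groups remain on C7, and that carbon, with four different neighbours, is a stereocentre in the product. C9 is now a ring methylene between O6 and C7. The formal charges are gone from the drawing, and the product is neutral as drawn.

What lies between those end points? At the saddle point of this step the reacting atoms form a ring of five atoms, and the ester carbonyl group lies s-trans to the reacting C7-C9 double bond.

Each number in a solvent rests on single points at the gas-phase geometries, in electronic energy at B3LYP-D3(BJ)/def2-SVP, and is set against the gas phase; the barrier is counted from the complex of the two partners; up to 0.5 kcal/mol counts as about the same. The calculation finds a barrier of 10.7 kcal/mol in the gas phase for this step. Acetonitrile raises the barrier by 1.0 kcal/mol in the conductor-like model and raises it by 0.4 kcal/mol in SMD: the second counts as about the same as in the gas phase. Toluene raises the barrier by 0.6 kcal/mol in the conductor-like model and raises it by 0.4 kcal/mol in SMD: the second counts as about the same as in the gas phase. In the conductor-like model the barrier comes out about the same in acetonitrile and in toluene: 0.4 kcal/mol apart. By charge is meant the IAO charge. The labelled atoms are C3, N8 and O6 of the three-atom chain and C7 and C9 of the alkene, and at them C3-C7 and O6-C9 form, C3-N8 drops to a double bond and C7-C9 drops to a single bond. The labelled atoms bear 0.25 e less charge, whatever its sign, at the transition state than at the reactant end of the path. Of every 100 steps computed alike whose labelled atoms bear over 0.10 e less charge, signs aside, at the transition state, acetonitrile in the conductor-like model lowers the barrier in 30, leaves it about the same in 35 and raises it in 35: this step is one of the 35 with the higher barrier; in SMD acetonitrile leaves this step's barrier about the same.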